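The forecaster had the drawn structures, the bonds that change, the method and the medium, and nothing that a computer had produced. The starting material is `[CH2:1]=[CH:4]O[CH2:6][CH:3](C)[NH2:2]`, a vinyl ether whose oxygen is tied through the methylene C6 to the carbon C3, and C3 carries a methyl group and the amine nitrogen N2. With labels it reads `C[CH:3]([NH2:2])[CH2:6]O[CH:4]=[CH2:1]`. The products are the imine `[H]/[N:2]=[CH:3]\C` and the three-membered cyclic ether `[CH3:1][CH:4]1[CH2:6]O1`. To get there, H2 is lost from N2 and a new bond C1-H2 forms at the end of the vinyl group. The bond C6-C3 breaks and the bond C4-C6 forms, so C6, C4 and the oxygen end up in one small ring. The atoms N2, H2, C1, C4, C6 and C3 make up the loop in which all this happens.

From these drawings the forecaster reasoned toward a barrier. It thought that four bonds changing in one step, with a three-membered ring closing among them, should make the saddle point costly. It reasoned that the hydrogen would have to cross the whole six-membered array while a carbon moves between two centres. The forecaster judged that moving a carbon should be harder than moving a hydrogen, so the barrier was expected to lie above that of an ordinary fragmentation of this type.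

For the geometry, the forecaster pictured the migrating C6 roughly midway between its old and its new partner, with both partial bonds expected to be stretched. It thought that the forming bond C4-C6 should come out a little tighter than a generic forming bond between carbons, and that the breaking bond C6-C3 should be slightly more stretched than that. The forecaster argued that bond making and bond breaking should balance and that the reaction energy should lean strongly to neither side, so it expected a central transition state.

Now the computed geometry, starting with the carbon that moves. The bond to its old partner begins with a C6-C3 distance of 1.54 Å at the reactant end of the path, and the saddle point shows a C6-C3 distance of 2.27 Å at the transition state. Here the forecast of 2.15 Å for C6-C3 is 0.12 Å shorter than the calculated value and counts as a hit. On the other side of C6, the optimised saddle point has a C4-C6 distance of 1.73 Å, against a C4-C6 distance of 1.47 Å at the product end of the path. The blind forecast of 2.05 Å for C4-C6 at the transition state is 0.32 Å longer than the calculated value. The hydrogen is the other mover: the same structure holds an H2-N2 distance of 1.11 Å and a C1-H2 distance of 1.70 Å.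

How far has each bond come at that point? One convention is needed: by bond order is meant the Wiberg bond order in the IAO basis, by charge the IAO charge, at B3LYP-D3(BJ)/def2-SVP. For the carbon skeleton, C6-C3 stands at 65% of its change in bond order at the transition state, and C4-C6 stands at 58% of its change in bond order. For the hydrogen transfer, H2-N2 stands at 26% of its change in bond order, and C1-H2 stands at 23% of its change in bond order. Over the whole set, the four forming and breaking bonds have made 43% of their change in bond order on average. On the place of the saddle point between the two ends, the blind forecast that the transition state would be central holds: this is a central transition state.

That leaves the energies, and for these the level is M06-2X/def2-TZVP//B3LYP-D3(BJ)/def2-SVP in the gas phase and the energies are given in electronic energy, unless something else is named; a barrier is counted from the minimum at the reactant end of the path. The fragmentation comes with a reaction energy in electronic energy between the minima at the two ends of the path at M06-2X/def2-TZVP//B3LYP-D3(BJ)/def2-SVP in the gas phase that comes to 19.4 kcal/mol. At this level the reaction energy leans further uphill than the forecaster expected. The climb to the saddle point is a barrier of 83.8 kcal/mol in electronic energy above the minimum at the reactant end of the path at M06-2X/def2-TZVP//B3LYP-D3(BJ)/def2-SVP in the gas phase. Regarding that height, the blind forecast of 62.0 kcal/mol for the barrier in electronic energy above the minimum at the reactant end of the path at M06-2X/def2-TZVP//B3LYP-D3(BJ)/def2-SVP in the gas phase lies 21.8 kcal/mol under the calculated value.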